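`C[N:7](O)[CH2:8][C@H:9](C)[OH:1]`

Notes to self on this rearrangement. C9 is a secondary carbon carrying a methyl group and the hydroxyl oxygen O1. Its neighbour C8 is a methylene carbon bonded to N7, and N7 also bears a methyl group and a hydroxyl group. The step as drawn: `C[N:7](O)[CH2:8][C@H:9](C)[OH:1]>>C[N:7](O)[C@H:9](C)[CH2:8][OH:1]`. C9-N7 and C8-O1 form. C9-O1 and C8-N7 break. So N7 and O1 trade places between C8 and C9, and the reacting atoms form a ring of four atoms at the transition state.

From these structures one would expect a definite sequence. The forecaster reasoned that N7 would use its lone pair to close onto C9 as C9-O1 lengthened. It argued that the secondary carbon C9 should accommodate partial positive charge as that bond stretched. O1 would then swing onto C8 and C8-N7 would give way, so C9-O1 should change earlier than C8-N7. The forecaster concluded that the path would show two distinguishable phases around one transition state. That transition state should sit near the middle, with the nitrogen bridging both carbons and the oxygen partly detached. The forecaster expected the stretching of two strong bonds, with no neighbouring pi system to help, to set the height of the barrier.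

Now the calculation. Unless something else is named, an energy here is an electronic energy at B3LYP-D3(BJ)/def2-SVP in the gas phase, and a barrier is counted from the minimum at the reactant end of the path. Bond orders are Wiberg bond orders in the IAO basis.

Where does the transition state lie? The transition state lies at 50% of the stretch of the path in which the bonds change. The bonds to read there are C9-N7 and C9-O1 on one carbon, C8-O1 and C8-N7 on the other, and at 50% of the stretch of the path in which the bonds change the electronic energy at B3LYP-D3(BJ)/def2-SVP in the gas phase is 94.3 kcal/mol above the minimum at the reactant end of the path, with C9-N7 at 1.82 Å (bond order 0.53), C8-O1 at 2.07 Å (0.29), C9-O1 at 2.12 Å (0.26), C8-N7 at 1.77 Å (0.57). The blind forecast that the transition state would be central holds: judged by how far the bond changes have come at the transition state, 50% on average (under 40% early, over 60% late), the transition state is central; the per cent of the stretch says where it lies on the way, which is another measure.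

The climb to this transition state comes out as a barrier of 94.4 kcal/mol in electronic energy above the minimum at the reactant end of the path at ωB97M-V/def2-TZVP//B3LYP-D3(BJ)/def2-SVP in the gas phase. Beside it stands a barrier of 94.3 kcal/mol in electronic energy above the minimum at the reactant end of the path at B3LYP-D3(BJ)/def2-SVP in the gas phase. For the height, the blind forecast of 58.0 kcal/mol for the barrier in electronic energy above the minimum at the reactant end of the path at B3LYP-D3(BJ)/def2-SVP in the gas phase came out 36.3 kcal/mol too low.

Do the bonds change together or one after the other? Along the path C9-O1 changes before C8-O1. C9-O1 reaches half of its change at 35% of the stretch of the path in which the bonds change, and C8-O1 reaches half of its change at 64% of that stretch. On the sequence of the two breaking bonds, the blind forecast that C9-O1 would change before C8-N7 along the path has the numbers leaning in its favour: they put C9-O1 ahead, though not by enough on every measure for a firm call. As for the shape of the path, the forecast that the path would run in two stages does not hold: the path runs in one stage.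

The new bonds C9-N7 and C8-O1 are the ones to watch next, and at 96% of the stretch of the path in which the bonds change the electronic energy at B3LYP-D3(BJ)/def2-SVP in the gas phase is 35.5 kcal/mol above the minimum at the reactant end of the path, with C9-N7 at 1.53 Å (bond order 0.92), C8-O1 at 1.62 Å (0.85), C9-O1 at 2.35 Å (0.02), C8-N7 at 2.13 Å (0.08). At 96% of that stretch the path is not yet at its end: the energy there lies 35.1 kcal/mol above the minimum at the product end of the path. The calculation gives a 0.4 kcal/mol reaction energy in electronic energy between the minima at the two ends of the path at B3LYP-D3(BJ)/def2-SVP in the gas phase.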